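The chloropurine group, the bridged norbornane frame that carries it, and the manganese centre with its pincer and carbonyl ligands appear on both sides of the step. The step reads `Clc1ncnc2c1ncn2[C@H]1C[C@H]2C[C@@H]1C[C:1]2=[O:7].[MnH:5]<-1<-2(<-[C-]#[O+])(<-[NH:8](CC[P:4]1(C)C)CC[P:3]2(C)C)<-[C-]#[O+]>>[Mn+:5]<-1<-2(<-[C-]#[O+])(<-[P:4](C)(CC[NH:8]2CC[P:3]1(C)C)C)<-[C-]#[O+].Clc1ncnc2c1ncn2[C@H]1C[C@H]2C[C@@H]1C[C@H:1]2[O-:7]`.

OrbMol v2 (a neural network potential) produced the coordinates and energies. An arrow in the drawing is a bond whose two electrons come from the ligand. At the start Mn5 bears two carbon monoxide ligands and an amine pincer with two dimethylphosphino arms. Both phosphorus atoms, P3 and P4, reach N8 through ethylene bridges, and N8 carries H8. Mn5 also carries H5. On the organic partner, the purine holds a chlorine on its pyrimidine ring and joins the norbornane frame through a ring nitrogen. The ketone carbon C1 lies in the frame beside a bridgehead and carries O7. As drawn, C1-H5 forms while Mn5-H5 breaks. In the drawn end, Mn5 bears a positive charge, O7 bears a negative charge, and C1 is a stereocentre. The step is a hydride transfer from manganese to a carbonyl carbon, which gives an ion pair.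

The drawing leaves several questions open. In what state do the partners begin? Where does H5 stand at the transition state? What path does it take? Does the pincer stay on Mn5? Where is H5 after the step, and what becomes of H8?

The two drawn molecules form a single complex at the start. No bond lengths are given for the start and the end, as too few were checked.

C1-H5 is 1.68 Å in the transition structure, and Mn5-H5 is 1.68 Å at the saddle. The angle Mn5-H5-C1 measures 149° at the saddle point. O7···H8 measures 1.94 Å at the saddle point, and at the saddle point N8-H8 reads 1.03 Å. O7-C1 reads 1.24 Å at the transition state. Mn5-N8 is 2.14 Å in the transition structure, and Mn5-P4 is 2.26 Å at the saddle point. At the saddle point Mn5-P3 measures 2.24 Å.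

The drawing omits it, but at the end H5 is still held by Mn5 as well. H8 stays on N8, and at the end it holds O7 in an ion pair, and its own move was not followed.

What does the passage cost? OrbMol v2 aims to copy ωB97M-V/def2-TZVPD, and a small network trained at this level on similar steps corrected its electronic energies. All three points were calculated with paired spins, as a singlet. Counting starts at the first minimum, in gas-phase electronic energy. This step has a barrier of 6.1 kcal/mol. The barrier starts from one arrangement and conformer of the partners, and a lower one may exist. The end lies 1.1 kcal/mol above the start. Zero-point energy is missing from the electronic energies, while a hydrogen moves in this step. Just this step of the cycle was computed.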